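`FC(F)(F)[C:5]([CH:6]=[CH2:4])=[CH2:9].C/[CH:2]=[CH:3]/C=O`

The ring of reacting atoms at the saddle point has six members, C2, C3, C9, C5, C6 and C4, and the reaction that builds it is `FC(F)(F)[C:5]([CH:6]=[CH2:4])=[CH2:9].C/[CH:2]=[CH:3]/C=O>>C[C@@H:2]1[CH2:4][CH:6]=[C:5](C(F)(F)F)[CH2:9][C@H:3]1C=O`. As drawn, from left to right, this step is a Diels-Alder reaction. Read from the structures, the trifluoromethyl group stands on C5 of the first molecule, while the second molecule carries a methyl group on C2 and a formyl group on C3. Two bonds form, C4-C2 and C9-C3. C6-C5 rises to a double bond, while C4-C6 drops to a single bond, C5-C9 drops to a single bond and C2-C3 drops to a single bond. The transition state is endo, with the formyl group s-cis to the reacting C2-C3 double bond. The saddle point and the minima on both sides were optimised at B3LYP-D3(BJ)/def2-SVP; every other level in this discussion is a single point on those structures.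

How high is the barrier at the level of the optimisation, what does the whole step amount to in energy, and how far do these numbers differ from level to level? The discussion concerns this one saddle point and gives no ranking of the levels. Here the level is B3LYP-D3(BJ)/def2-SVP in the gas phase, energies are told in electronic energy and a barrier is measured from the separated molecules, save where something else is named. The calculation finds a barrier of 10.7 kcal/mol in electronic energy above the separated molecules at B3LYP-D3(BJ)/def2-SVP in the gas phase. For the two sides of the equation it gives a reaction energy that comes to -45.1 kcal/mol in electronic energy between the separate, relaxed molecules of the two sides at B3LYP-D3(BJ)/def2-SVP in the gas phase.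

Two levels built on one functional come first, taken by basis set. The first of them yields a barrier of 9.1 kcal/mol in electronic energy above the separated molecules at PBE0-D3(BJ)/def2-SVP//B3LYP-D3(BJ)/def2-SVP in the gas phase. Set against B3LYP-D3(BJ)/def2-SVP, PBE0-D3(BJ)/def2-SVP//B3LYP-D3(BJ)/def2-SVP lowers the barrier, counted from the separated molecules, by 1.6 kcal/mol; both barriers are in electronic energy in the gas phase. The same single point yields a reaction energy that comes to -55.5 kcal/mol in electronic energy between the separate, relaxed molecules of the two sides at PBE0-D3(BJ)/def2-SVP//B3LYP-D3(BJ)/def2-SVP in the gas phase. The second of the pair has a barrier of 13.0 kcal/mol in electronic energy above the separated molecules at PBE0-D3(BJ)/def2-TZVP//B3LYP-D3(BJ)/def2-SVP in the gas phase. Set against B3LYP-D3(BJ)/def2-SVP, PBE0-D3(BJ)/def2-TZVP//B3LYP-D3(BJ)/def2-SVP raises the barrier, counted from the separated molecules, by 2.3 kcal/mol; both barriers are in electronic energy in the gas phase. Over the whole step it shows a reaction energy that comes to -48.3 kcal/mol in electronic energy between the separate, relaxed molecules of the two sides at PBE0-D3(BJ)/def2-TZVP//B3LYP-D3(BJ)/def2-SVP in the gas phase.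

A second functional then enters, again with two basis sets. Its first level returns a barrier of 14.7 kcal/mol in electronic energy above the separated molecules at ωB97X-D/def2-SVP//B3LYP-D3(BJ)/def2-SVP in the gas phase. Set against B3LYP-D3(BJ)/def2-SVP, ωB97X-D/def2-SVP//B3LYP-D3(BJ)/def2-SVP raises the barrier, counted from the separated molecules, by 4.0 kcal/mol; both barriers are in electronic energy in the gas phase. For the whole step there is a reaction energy that comes to -53.5 kcal/mol in electronic energy between the separate, relaxed molecules of the two sides at ωB97X-D/def2-SVP//B3LYP-D3(BJ)/def2-SVP in the gas phase. Its second level returns a barrier of 19.3 kcal/mol in electronic energy above the separated molecules at ωB97X-D/def2-TZVP//B3LYP-D3(BJ)/def2-SVP in the gas phase. Set against B3LYP-D3(BJ)/def2-SVP, ωB97X-D/def2-TZVP//B3LYP-D3(BJ)/def2-SVP raises the barrier, counted from the separated molecules, by 8.6 kcal/mol; both barriers are in electronic energy in the gas phase. The two sides of the equation are then separated by a reaction energy that comes to -45.4 kcal/mol in electronic energy between the separate, relaxed molecules of the two sides at ωB97X-D/def2-TZVP//B3LYP-D3(BJ)/def2-SVP in the gas phase.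

One further level closes the series, and the computed saddle point stands there at a barrier of 17.8 kcal/mol in electronic energy above the separated molecules at ωB97M-V/def2-TZVP//B3LYP-D3(BJ)/def2-SVP in the gas phase. Set against B3LYP-D3(BJ)/def2-SVP, ωB97M-V/def2-TZVP//B3LYP-D3(BJ)/def2-SVP raises the barrier, counted from the separated molecules, by 7.1 kcal/mol; both barriers are in electronic energy in the gas phase. The step as a whole shows a reaction energy that comes to -46.0 kcal/mol in electronic energy between the separate, relaxed molecules of the two sides at ωB97M-V/def2-TZVP//B3LYP-D3(BJ)/def2-SVP in the gas phase.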